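I have one bond to make in `N#Cc1cccc([C:5](=[O:8])[N-:2][N+:9]#[C:4]c2ccccc2)c1>>N#Cc1cccc(-[c:5]2[o:8][c:4](-c3ccccc3)[n:9][n:2]2)c1`: C4-O8, and nothing to break outright. Now I read the drawing. C4 carries the phenyl group and is triply bonded to N9. N9 bears the formal plus charge, N2 the formal minus. C5 carries the ring with the cyano group and is doubly bonded to O8. Joining the two ends of the chain O8, C5, N2, N9, C4 closes a ring. The product ring has five atoms. That closure rewrites the rest of the chain. C5-O8 drops to a single bond. N2-C5 rises to a double bond. C4-N9, drawn triple, ends drawn double. Both formal charges vanish. As drawn, from left to right, this step is a ring closure of an N-acyl nitrile imine to a 1,3,4-oxadiazole.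

Is there an intermediate on the way? The path runs in one stage. So I go straight to the saddle point. The charges are IAO charges and the bond orders are of Wiberg's kind, in the IAO basis, at B3LYP-D3(BJ)/def2-SVP.

How close has O8 come to C4 there? The optimised structure has a C4-O8 distance of 2.30 Å at the transition state. I set that beside a C4-O8 distance of 1.36 Å at the product end of the path. How much of the new bond exists at that stage? I read a bond order of 0.21 for C4-O8 at the transition state. C4-O8 stands at 16% of its change in bond order. And the chain? It carries a bond order of 1.58 for C5-O8, a bond order of 1.23 for N2-C5 and a bond order of 2.21 for C4-N9. Where does that place the saddle point between reactant and product? This is an early transition state.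

Does O8 give up charge as it reaches for C4? I check O8 at both points. It has -0.48 e on O8 at the reactant end of the path, and then -0.47 e on O8 at the transition state. I check C4 the same way. It has 0.12 e on C4 at the reactant end of the path, and then 0.21 e on C4 at the transition state.

Now the height of the climb. Barriers are counted from the reactant at its lowest located minimum; unless something else is named they are given in electronic energy, in the gas phase, at ωB97M-V/def2-TZVP//B3LYP-D3(BJ)/def2-SVP. The calculation puts the saddle point at a 5.4 kcal/mol barrier in electronic energy above the reactant at its lowest located minimum at ωB97M-V/def2-TZVP//B3LYP-D3(BJ)/def2-SVP in the gas phase. Where does the step end? It ends at a reaction energy of -39.1 kcal/mol in electronic energy between the separate, relaxed molecules of the two sides at ωB97M-V/def2-TZVP//B3LYP-D3(BJ)/def2-SVP in the gas phase.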